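`O=c1[nH]c(=O)[n:7]([C@H:8]2[CH2:4][O:1][C@@H:5]([CH2:3]O)[C@H:2]([OH:9])[CH2:6]2)cc1C(F)(F)F`

Start with what hangs on the ring you asked about: C8 carries, through N7, a pyrimidinedione ring with a trifluoromethyl group on it, C5 carries a hydroxymethyl group through C3, and C2 carries a hydroxyl group through O9. Those last two groups stand on neighbouring ring atoms, while C4 and C6 hold hydrogens alone. Here is the molecule: `O=c1[nH]c(=O)[n:7]([C@H:8]2[CH2:4][O:1][C@@H:5]([CH2:3]O)[C@H:2]([OH:9])[CH2:6]2)cc1C(F)(F)F`. Behind both geometries and energies stands the neural network potential OrbMol v2. The ring itself has six members, runs C8-C4-O1-C5-C2-C6, and C6 bonds back to C8, with O1 as its one oxygen. What happens here is a tetrahydropyran ring passing out of its chair. The drawing gives the handedness at C8, C5 and C2, yet it leaves three things open, and you can put them as questions. Which way does each group point at the start? N7 on C8 is axial, C3 on C5 is equatorial and O9 on C2 is equatorial in the starting chair. A chair with an axial group need not be the lower of the ring's two chairs. What shape does the ring reach at the far end, and how much pucker does it carry along the way? From the chair the ring moves to a boat-like form. At the transition state the total pucker of the ring comes to 0.56 Å; it is 0.54 Å in the chair and 0.71 Å in the boat-like form. And how high is the climb? The measure is gas-phase electronic energy, from the starting form, except where stated. Leaving the chair takes a climb of 8.6 kcal/mol in electronic energy to the saddle point, and the thermal terms give 9.5 kcal/mol as the free energy of activation at 298 K (low modes treated after Grimme). The path began from a single starting conformer. What about the far end itself? The second minimum sits 5.8 kcal/mol above the first in electronic energy. In free energy at 298 K, the end minus the start is 6.8 kcal/mol. The potential imitates ωB97M-V in def2-TZVPD. The boat-like form then faces 2.8 kcal/mol in electronic energy for the reverse step. Other ways out of this chair, and the other chair, were not computed.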